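`N#C[c:1]1[cH:3][cH:7]o[cH:6]1.O=C[CH:2]=[CH2:8]`

Let us start at the board with the bonds. Two new bonds have to be made: C7-C2 forms and C6-C8 forms. Nothing is broken outright. Within the furan `N#C[c:1]1[cH:3][cH:7]o[cH:6]1`, C7-C3 drops to a single bond, C1-C6 drops to a single bond, and C3-C1 rises to a double bond. Within the aldehyde `O=C[CH:2]=[CH2:8]`, C2-C8 drops to a single bond. C1 carries the cyano group and C2 carries the formyl group; C6 and C7 are the two carbons next to the ring oxygen. The product `N#C[C:1]1=[CH:3][C@H:7]2O[C@@H:6]1[CH2:8][C@H:2]2C=O` keeps that oxygen as a bridge between C6 and C7. At the transition state the reacting atoms form a ring of six, endo, with the aldehyde s-cis.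

Now we ask what we mean by the height of this saddle point. How high is it, and counted from where? What do other levels give on the same geometries?

We fix our convention: unless something else is named, an energy here is an electronic energy at ωB97M-V/def2-TZVP on geometries from B3LYP-D3(BJ)/def2-SVP in the gas phase, and a barrier is counted from the separated molecules.

With that agreed, the calculation gives a barrier in electronic energy above the separated molecules at ωB97M-V/def2-TZVP//B3LYP-D3(BJ)/def2-SVP in the gas phase that comes to 19.4 kcal/mol.

The starting point of the count comes next. What do we get if the two partners have already met? For that case we write next to our first entry a barrier in electronic energy above the complex of the two partners at ωB97M-V/def2-TZVP//B3LYP-D3(BJ)/def2-SVP in the gas phase that comes to 21.0 kcal/mol. How far apart do the two starting points lie? On the board we note that counted from the complex of the two partners the barrier in electronic energy at B3LYP-D3(BJ)/def2-SVP in the gas phase is 3.5 kcal/mol higher than counted from the separated molecules. Keep basis-set superposition in mind: with a double-zeta basis, partners that sit close use each other's basis functions, so the complex and the saddle point both come out a few kcal/mol too low relative to the separated molecules.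

Then the level of theory, with the structures left untouched. Side by side on the board: on the geometries optimised at B3LYP-D3(BJ)/def2-SVP, the saddle point's and those of the minima on both sides, the barrier in electronic energy above the separated molecules in the gas phase comes to 13.0 kcal/mol at B3LYP-D3(BJ)/def2-SVP, 13.1 kcal/mol at PBE0-D3(BJ)/def2-TZVP, 18.4 kcal/mol at ωB97X-D/6-311+G(d,p), 16.5 kcal/mol at ωB97X-D/def2-SVP and 19.4 kcal/mol at ωB97M-V/def2-TZVP.

We take the shifts in turn. As a start, going from B3LYP-D3(BJ)/def2-SVP to PBE0-D3(BJ)/def2-TZVP//B3LYP-D3(BJ)/def2-SVP, in electronic energy in the gas phase, moves the barrier, counted from the separated molecules, by 0.0 kcal/mol, which counts as about the same. Next in the column, going from B3LYP-D3(BJ)/def2-SVP to ωB97X-D/def2-SVP//B3LYP-D3(BJ)/def2-SVP, in electronic energy in the gas phase, raises the barrier, counted from the separated molecules, by 3.5 kcal/mol. And to close the column, going from B3LYP-D3(BJ)/def2-SVP to ωB97X-D/6-311+G(d,p)//B3LYP-D3(BJ)/def2-SVP, in electronic energy in the gas phase, raises the barrier, counted from the separated molecules, by 5.4 kcal/mol.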